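Start at the reactant end of the path and take nothing on trust, not even the arrow: `C[N+:6](=[CH2:2])[N-:9]C(=O)C(F)(F)F.C1CC1[C:3]#[CH:5]>>C[N:6]1[CH2:2][C:3](C2CC2)=[CH:5][N:9]1C(=O)C(F)(F)F`. As drawn, from left to right, this step is a 1,3-dipolar cycloaddition of an azomethine imine to an alkyne.

Read the drawing atom by atom. In `[CH2:2]=[N+:6](C)[N-:9]C(=O)C(F)(F)F`, N6 carries a methyl group, a double bond to the methylene carbon C2 and a single bond to N9. N6 bears the formal positive charge and N9 the formal negative charge. N9 also holds the carbonyl carbon of the trifluoroacetyl group. In `[CH:5]#[C:3]C1CC1`, C3 carries the cyclopropyl ring and a triple bond to C5, and C5 carries one hydrogen. Now compare the two sides of the arrow. C2-C3 forms. N9-C5 forms. C2-N6 drops to a single bond, and C3-C5 is drawn triple on the left and double on the right. The drawn product `CN1CC(C2CC2)=CN1C(=O)C(F)(F)F` holds a ring of five members, with the methyl group on one nitrogen and the trifluoroacetyl group on the other.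

The drawing stops there, and everything beyond it has to come from the calculation, so the terms come next. Unless the sentence names something else, read every energy as electronic energy at B3LYP-D3(BJ)/def2-SVP in the gas phase and every barrier as measured from the complex of the two partners. By bond order is meant the Wiberg bond order in the IAO basis, by charge the IAO charge.

A sceptic wants positions, with the atoms named. C2 must meet C3, and N9 must meet C5. How far apart do these pairs stand close to the reactant end? At 3% of the stretch of the path in which the bonds change, the electronic energy at B3LYP-D3(BJ)/def2-SVP in the gas phase is 5.5 kcal/mol above the complex of the two partners, with C2-C3 at 2.72 Å (bond order 0.06), N9-C5 at 2.59 Å (0.06).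

The climb has a summit somewhere. Where does the transition state lie? 37% of the stretch of the path in which the bonds change lies before the transition state. How high does it stand? The calculation puts it at an 11.3 kcal/mol barrier at B3LYP-D3(BJ)/def2-SVP in the gas phase, in electronic energy, above the complex of the two partners. As a cross-check, the calculation also gives a 14.7 kcal/mol barrier at ωB97M-V/def2-TZVP//B3LYP-D3(BJ)/def2-SVP in the gas phase, in electronic energy, above the complex of the two partners.

Height is one thing, the state of the bonds another. How far have the two forming bonds come at the transition state? The two forming bonds have made 27% of their change in bond order at the transition state, on average: by that measure (under 40% early, over 60% late) it is early; where it lies on the way, in per cent of the stretch, is another measure. The path runs in one stage.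

Now the other side of the summit, with the same four atoms: C2, C3, N9 and C5. What do the two distances come to close to the end of the stretch? At 97% of the stretch of the path in which the bonds change, the electronic energy at B3LYP-D3(BJ)/def2-SVP in the gas phase is 34.6 kcal/mol below the complex of the two partners, with C2-C3 at 1.54 Å (bond order 0.97), N9-C5 at 1.57 Å (0.96). At 97% of that stretch the path is not yet at its end: the energy there lies 22.3 kcal/mol above the minimum at the product end of the path. Across the whole step the calculation finds a -56.9 kcal/mol reaction energy at B3LYP-D3(BJ)/def2-SVP in the gas phase, in electronic energy, between the minima at the two ends of the path.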